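How high must this molecule climb to get from one side of the arrow to the other? The step as drawn is `N#C/[CH:9]=[CH:1]\[CH2:2][N:6]=[N+:7]=[N-:3]>>N#C[C@H:9]([CH:1]=[CH2:2])[N:3]=[N+:7]=[N-:6]`. As drawn, from left to right, this step is a [3,3]-sigmatropic shift of an allylic azide (Winstein rearrangement).

Before any energy comes in, what do the drawings demand? On the left, a three-carbon chain runs from C9, which bears the cyano group, through C1 to the methylene carbon C2, and the azide group hangs on C2 through N6. On the right, the azide group hangs on C9 through N3, its other terminal nitrogen, and N7 stands between N6 and N3 on both sides. The bond N3-C9 forms and the bond N6-C2 breaks. The carbon chain has to answer to this: C2-C1 rises to a double bond and C1-C9 drops to a single bond. On the right, C9 has four neighbours: the cyano group, a hydrogen, C1 and N3.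

What has to be known next? Does the azide group pass from C2 to C9 in a single passage, or does an intermediate lie between the two ends? The path runs in one stage.

Then how long are the two bonds at the saddle point? The optimised structure has 2.09 Å for N3-C9 and 2.16 Å for N6-C2 at the transition state. For scale, the calculation has N6-C2 at 1.47 Å at the reactant end of the path and N3-C9 at 1.48 Å at the product end of the path.

How far has each bond come in terms of bonding itself? Here by bond order is meant the Wiberg bond order in the IAO basis, by charge the IAO charge, at B3LYP-D3(BJ)/def2-SVP. On that measure, N3-C9 has covered 39% of the way to its product bond order at the transition state, and N6-C2 has covered 66% of the way to its product bond order. On average the two forming and breaking bonds stand at 53% of their change in bond order, and the calculation assigns a synchronicity of 0.74 at the transition state. Where, then, does this point stand between reactant and product? The saddle point is central.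

What of the carbon chain between the two reacting ends? There the saddle point has a bond order of 1.51 for C2-C1 at the transition state and a bond order of 1.38 for C1-C9. And does charge shift on the two terminal nitrogens? The nitrogen arriving at C9 carries -0.17 e on N3 at the reactant end of the path, against -0.28 e on N3 at the transition state. The nitrogen leaving C2 carries -0.30 e on N6 at the reactant end of the path, against -0.26 e on N6 at the transition state.

Now the opening question can be taken up. The level is ωB97M-V/def2-TZVP//B3LYP-D3(BJ)/def2-SVP in the gas phase and the energies are given in free energy (low modes after Grimme, 1 atm), unless something else is named; a barrier is counted from the reactant at its lowest located minimum. In the calculation, keeping the structures of the saddle point and of the minima on both sides as B3LYP-D3(BJ)/def2-SVP gave them, the barrier in free energy (low modes after Grimme, 1 atm) above the reactant at its lowest located minimum in the gas phase is 28.9 kcal/mol at B3LYP-D3(BJ)/def2-SVP, 32.2 kcal/mol at PBE0-D3(BJ)/def2-SVP, 33.2 kcal/mol at ωB97X-D/6-311+G(d,p), 33.6 kcal/mol at ωB97X-D/def2-TZVP and 31.1 kcal/mol at ωB97M-V/def2-TZVP.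

A sceptic asks next about the surroundings. Put to that test, going from the gas phase to the SMD (solvation model based on density) continuum model of acetonitrile at B3LYP-D3(BJ)/def2-SVP, in electronic energy, moves the barrier, counted from the reactant at its lowest located minimum, by 0.4 kcal/mol, which counts as about the same. For the other medium, going from the gas phase to the SMD (solvation model based on density) continuum model of toluene at B3LYP-D3(BJ)/def2-SVP, in electronic energy, moves the barrier, counted from the reactant at its lowest located minimum, by 0.0 kcal/mol, which counts as about the same.

Where does the step end? The product side closes the account with a reaction energy of 4.5 kcal/mol in free energy (low modes after Grimme, 1 atm) between the separate, relaxed molecules of the two sides at ωB97M-V/def2-TZVP//B3LYP-D3(BJ)/def2-SVP in the gas phase.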